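`C=C[C:5](C(=O)OC)=[N+:4]=[N-:3].N#CC[C:8]#[CH:2]`

What does this step make of its two molecules, and how do its two sides compare?

The ring of atoms in which the bonds change has five members, C5, N4, N3, C2 and C8, and the reaction as drawn is `C=C[C:5](C(=O)OC)=[N+:4]=[N-:3].N#CC[C:8]#[CH:2]>>C=C[C@@:5]1(C(=O)OC)[N:4]=[N:3][CH:2]=[C:8]1CC#N`. As drawn, from left to right, this step is a 1,3-dipolar cycloaddition of a diazo compound to an alkyne.

Two molecules stand on the left. One is `C=C[C:5](=[N+:4]=[N-:3])C(=O)OC`, the diazo compound: C5 is its diazo carbon, joined by a double bond to N4, which bears a formal positive charge, and N4 is joined to the terminal N3, which bears a formal negative charge. C5 carries a vinyl group and a methyl ester group. The other is `[CH:2]#[C:8]CC#N`, a terminal alkyne: C8 and C2 share a triple bond, C2 carries a hydrogen, and C8 carries a methylene group that links it to the cyano group.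

One molecule stands on the right, `C=C[C@@:5]1(C(=O)OC)[N:4]=[N:3][CH:2]=[C:8]1CC#N`, and it contains the five-membered ring. Two bonds form: C5-C8 forms between the diazo carbon and the alkyne carbon with the methylene group, and N3-C2 forms between the terminal nitrogen and the alkyne carbon with the hydrogen. C5-N4 drops to a single bond, and C8-C2 drops to a double bond. N4 and N3 carry no formal charge on the right. C5 is a stereocentre in the product, drawn with one configuration.

Energies, geometries and harmonic frequencies alike come from B3LYP-D3(BJ)/def2-SVP, gas phase; the two reaction energies told here are taken between the separate, relaxed molecules of the two sides, as the product side's energy less the reactant side's; throughout this class two molecules become one; each species counts as an ideal gas at 1 atm, 298.15 K. This step's reaction energy is -42.1 kcal/mol in electronic energy and -24.2 kcal/mol in free energy: a correction of +17.9 kcal/mol. The entropy term alone comes to +15.0 kcal/mol: the product is one molecule where two moved and turned freely, and that motion is now vibration; the remaining +2.9 kcal/mol of the correction comes from zero-point energy and thermal enthalpy. Across all classes, over 22,021 computed steps in which two molecules become one (none larger than 28 non-hydrogen atoms), the corrections have their median at +18.1 kcal/mol; +16.1 kcal/mol to +19.7 kcal/mol holds four in five; for a similar step of a class not counted here: add 18.1 kcal/mol to its electronic reaction energy; margin 2.0 kcal/mol. The margin is too narrow for some kinds of joining, though, whose correction is only about 15 kcal/mol. Counting this class alone, 479 steps give a median correction of +17.6 kcal/mol, four in five between +15.8 kcal/mol and +19.3 kcal/mol; this step's own correction lies inside that range. To estimate the reaction energy in free energy of a further step of this class, add 17.6 kcal/mol to its electronic reaction energy and allow 1.8 kcal/mol, as far as that range reaches from the median; the two margins come from how far the corrections scatter; the error of the level itself is in neither. For this step the coarser estimate is -24.0 kcal/mol, the computed value -24.2 kcal/mol: 0.2 kcal/mol away, inside the coarser rule's margin of 2.0 kcal/mol. By the class's rule the estimate is -42.1 kcal/mol plus 17.6 kcal/mol, or -24.5 kcal/mol: a gap of 0.3 kcal/mol to the computed -24.2 kcal/mol, inside that rule's margin of 1.8 kcal/mol; of the two the rule by the count of molecules lands nearer.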